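Start from the drawing and look at which groups sit on or next to the reacting atoms: `O=c1o[cH:9][cH:3][cH:1][c:2]1Cl.Br[C:5]#[CH:6]>>O=C1O[C@H:9]2[CH:3]=[CH:1][C@:2]1(Cl)[C:5](Br)=[CH:6]2`. As drawn, from left to right, this step is a Diels-Alder reaction of a 2-pyrone with an alkyne. What is the ring on the left, `O=c1o[cH:9][cH:3][cH:1][c:2]1Cl`? It is a six-membered ring of five carbons and one oxygen, and the carbon beside that oxygen is a carbonyl carbon. C2 carries the chlorine and stands next to the carbonyl carbon. C9 carries a hydrogen and is bonded to the ring oxygen. And the partner, `[CH:6]#[C:5]Br`? It is a two-carbon alkyne: C5 carries the bromine, C6 carries a hydrogen, and a triple bond joins them. On the right stands a single molecule, `O=C1O[C@H:9]2[CH:3]=[CH:1][C@:2]1(Cl)[C:5](Br)=[CH:6]2`, a bicyclic lactone with C2 and C9 as its bridgeheads. Three bridges of two atoms each link those bridgeheads. Which bonds are new? There are two. C2-C5 forms between the chlorine-bearing carbon and the bromine-bearing carbon. C9-C6 forms between the carbon on the ring oxygen and the alkyne carbon with the hydrogen. Which bonds are gone? As drawn, no bond breaks outright. C5-C6 goes from triple to double. C2-C1 drops to a single bond, C3-C9 drops to a single bond, and C1-C3 rises to a double bond. The level is B3LYP-D3(BJ)/def2-SVP in the gas phase, for geometries and harmonic frequencies too; the two reaction energies told here are taken between the separate, relaxed molecules of the two sides, as the product side's energy less the reactant side's; in this class two molecules become one; free energies are for ideal gases at 298.15 K, each species at 1 atm. This step's reaction energy: -39.6 kcal/mol in electronic energy, -23.5 kcal/mol in free energy; the correction is +16.1 kcal/mol. Two molecules end as one, so free motion has turned into vibration: the entropy term alone comes to +13.9 kcal/mol; the remaining +2.2 kcal/mol of the correction comes from zero-point energy and thermal enthalpy. Over 22,021 computed steps of every class in which two molecules become one (up to 28 non-hydrogen atoms), the correction has a median of +18.1 kcal/mol, and four in five lie between +16.1 kcal/mol and +19.7 kcal/mol; so a step of no known class is estimated by its electronic reaction energy plus 18.1 kcal/mol, with 2.0 kcal/mol as the margin. That margin comes from the classes counted, most of them cycloadditions, and does not hold for every class: many steps that join two molecules add only about 15 kcal/mol. The 389 steps counted for this class have their median correction at +18.1 kcal/mol, and four in five of the corrections lie between +16.6 kcal/mol and +18.9 kcal/mol; this step lies under that range. With the class known, add 18.1 kcal/mol to a further step's electronic reaction energy to get the one in free energy, with a margin of 1.5 kcal/mol, that range's farthest reach from its median; neither margin says how accurate a reaction energy is at this level: each measures the spread of the correction. On this step the coarser rule gives -21.5 kcal/mol against -23.5 kcal/mol computed: 2.0 kcal/mol apart, inside the coarser rule's margin of 2.0 kcal/mol. By the class's rule the estimate is -39.6 kcal/mol plus 18.1 kcal/mol, or -21.5 kcal/mol: a gap of 2.0 kcal/mol to the computed -23.5 kcal/mol, outside that rule's margin of 1.5 kcal/mol; the two estimates are equally close.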